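`C1CC1[C:8]#[N+:5][O-:3].C1COC([C:2]#[N:1])O1`

Two bonds to make: C8-N1 and O3-C2. Nothing has to break outright, but C8-N5 and N1-C2 are triple bonds on the left and end up as bonds of a new ring, and N5-O3 sits in that ring too. The step as drawn: `C1CC1[C:8]#[N+:5][O-:3].C1COC([C:2]#[N:1])O1>>C1COC([c:2]2[o:3][n:5][c:8](C3CC3)[n:1]2)O1`.

The step drawn here, read from left to right, is a 1,3-dipolar cycloaddition of a nitrile oxide to a cyano group.

Reading the structures: in the nitrile oxide `C1CC1[C:8]#[N+:5][O-:3]`, a three-membered carbon ring hangs on C8, C8 is triple-bonded to N5, N5 carries the formal plus charge, and O3, bonded to N5, carries the formal minus charge. In the partner with the cyano group, `C1COC([C:2]#[N:1])O1`, C2 is triple-bonded to N1, and C2 hangs on the carbon between the two oxygens of a five-membered ring. N1 and C2 carry no formal charge. Each new bond joins one end of the chain O3, N5, C8 to one end of the cyano group: C8 pairs with N1, O3 pairs with C2, so a ring closes. In `C1COC([c:2]2[n:1][c:8](C3CC3)[n:5][o:3]2)O1` the atoms O3, N5, C8, N1 and C2 form a five-membered ring, C8 keeps the three-membered ring, and C2 keeps the ring with the two oxygens. The formal charges on N5 and O3 are gone in the product as drawn.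

Numbers next, so the conventions. Here the level is B3LYP-D3(BJ)/def2-SVP in the gas phase, energies are told in electronic energy and a barrier is measured from the complex of the two partners, save where something else is named. By bond order is meant the Wiberg bond order in the IAO basis, by charge the IAO charge.

Start with the distances C8-N1 and O3-C2. In the calculation, at 2% of the stretch of the path in which the bonds change, the electronic energy at B3LYP-D3(BJ)/def2-SVP in the gas phase is 10.3 kcal/mol above the complex of the two partners, with C8-N1 at 2.46 Å (bond order 0.06), O3-C2 at 2.40 Å (0.08).

Where does the transition state lie? The transition state comes at 34% of the stretch of the path in which the bonds change.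

How high does that saddle point stand? The computed path has a barrier that comes to 17.1 kcal/mol above the complex of the two partners, in electronic energy at B3LYP-D3(BJ)/def2-SVP in the gas phase. Right beside it stands a barrier that comes to 18.3 kcal/mol above the complex of the two partners, in electronic energy at ωB97M-V/def2-TZVP//B3LYP-D3(BJ)/def2-SVP in the gas phase.

How far have the bond changes come at the transition state? Judged by how far the bond changes have come at the transition state, 23% on average (under 40% early, over 60% late), the transition state is early; the per cent of the stretch says where it lies on the way, which is another measure.

Along the path the bonds change in one stage.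

Back to C8-N1 and O3-C2, now with the ring of O3, N5, C8, N1 and C2 in view. Next on the path, at 98% of the stretch of the path in which the bonds change, the electronic energy at B3LYP-D3(BJ)/def2-SVP in the gas phase is 40.7 kcal/mol below the complex of the two partners, with C8-N1 at 1.43 Å (bond order 1.16), O3-C2 at 1.42 Å (1.08).

The point at 98% of that stretch is not the path's end: its energy stands 9.7 kcal/mol above the minimum at the product end of the path. For the step as drawn, the calculation gives a reaction energy that comes to -50.4 kcal/mol between the minima at the two ends of the path, in electronic energy at B3LYP-D3(BJ)/def2-SVP in the gas phase.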